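On the left of `C[Se@:2](=[O:7])[CH2:5][CH:8]1CCCC1>>C[Se:2][OH:7].C1CC[C:8](=[CH2:5])C1` the selenium atom Se2 carries three groups as drawn: a methyl group, the doubly bonded oxygen O7 and the methylene carbon C5. The drawing also fixes the configuration at Se2, and no formal charge is drawn anywhere. C5 has two hydrogens and one further carbon neighbour, C8. C8 belongs to a cyclopentane ring, five carbons as drawn, and its remaining substituent is the hydrogen H8. Both C5 and C8 are saturated carbons on the left, and the ring holds no double bond. The reacting atoms make a chain: O7, Se2, C5, C8, H8. Off that chain hang the methyl group on Se2, the two hydrogens on C5 and the two ring neighbours of C8, and none of these has a bond that changes. The step drawn here, read from left to right, is a selenoxide syn elimination.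

One molecule goes in and two come out, with no partner needed. The hydrogen H8 passes from carbon to oxygen: the H8-C8 bond breaks and the H8-O7 bond forms. The C5-Se2 bond breaks as well, which takes the selenium off the carbon skeleton. C8-C5 rises to a double bond, and Se2-O7 drops to a single bond. At the saddle point the reacting atoms Se2, O7, H8, C8 and C5 form a ring of five atoms. The right side holds `C[Se:2][OH:7]`, where Se2 bears the methyl group and a hydroxyl group, and `[CH2:5]=[C:8]1CCCC1`, where the cyclopentane ring now carries an exocyclic methylene on C8. The right side marks no configuration at Se2.

Both barriers are electronic energies in the gas phase, counted from the reactant at its lowest located minimum, on geometries from B3LYP-D3(BJ)/def2-SVP. +7.8 kcal/mol: by so much this step's barrier moves from B3LYP-D3(BJ)/def2-SVP, 18.8 kcal/mol, to ωB97M-V/def2-TZVP, 26.6 kcal/mol. Its class, 35 steps computed alike, has a median of +7.7 kcal/mol for that change, with eight of ten from +6.2 kcal/mol to +8.5 kcal/mol: this step lies inside that span. Add the class's median to a barrier at B3LYP-D3(BJ)/def2-SVP: in eight of ten or more of these steps the sum lay within 1.5 kcal/mol of the barrier at ωB97M-V/def2-TZVP; on a next step of the class allow for as much. This step's own sum, 26.5 kcal/mol, misses its barrier at ωB97M-V/def2-TZVP by 0.1 kcal/mol: within the allowance; without the median added the miss is 7.8 kcal/mol; this step is one of the 35 steps counted.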